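How far along its path does the saddle point of this step lie, and where does that put it among steps of its kind?

Start at the reactant end of the path, where two separate molecules stand and every bond is as drawn on the left of this reaction: `C[Si](C)(C)[N:5]=[N+:1]=[N-:4].[CH:9]#[CH:3]>>C[Si](C)(C)[n:5]1[n:1][n:4][cH:3][cH:9]1`. As drawn, from left to right, this step is a 1,3-dipolar cycloaddition of an azide to an alkyne.

Take the azide, `C[Si](C)(C)[N:5]=[N+:1]=[N-:4]`, which is trimethylsilyl azide. Its three nitrogens form an open chain: N5, then N1, then N4. N5 is the end that carries the substituent, a silicon atom bonded directly to N5 and bearing three methyl groups. N1 is the middle atom and bears the formal positive charge. N4 is the other end; it bears the formal negative charge and carries no group at all. The alkyne, `[CH:9]#[CH:3]`, is ethyne: C9 and C3 are joined by a triple bond, and each carbon carries one hydrogen and nothing else. So the one group at the reacting atoms beyond those two hydrogens is the trimethylsilyl group on N5.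

Now read across the arrow. Two bonds form, N5-C9 and N4-C3, one at each end of the azide chain, and each joins a nitrogen to an alkyne carbon. No bond breaks as drawn. Three bonds stay in place and their order goes down: N5-N1, N1-N4 and C9-C3. The product, `C[Si](C)(C)[n:5]1[n:1][n:4][cH:3][cH:9]1`, is a triazole, a ring of five atoms running N5, N1, N4, C3, C9 and back to N5. The trimethylsilyl group stays on N5, which now stands between N1 and C9 in the ring. N4 stands between N1 and C3 and still carries no group, and each ring carbon keeps its hydrogen. The formal charges of the azide are gone from the drawing.

Between these two ends lies the saddle point, where the reacting atoms form a ring of five atoms.

Counted from the complex of the two partners, the energies are electronic, at B3LYP-D3(BJ)/def2-SVP in the gas phase; how far a bond has come is measured by the share made of its change in Wiberg bond order from end to end of the path. 19.9 kcal/mol is the barrier, -65.0 kcal/mol the reaction energy. At the saddle point N5-C9 measures 2.15 Å (bond order 0.31) and N4-C3 measures 2.16 Å (bond order 0.32). There the two forming bonds have come 24% of their way on the mean; in its class, 145 steps computed alike, the median is 22% and eight of ten lie between 21% and 24%: this step lies at the upper edge of that span, within a point of its end. Cut in two at their median reaction energy, -66.6 kcal/mol, these steps stand so: the more downhill half has its saddle points at a median of 21%, the other half at 22%: within a point of each other: in this class the two halves do not part; this step is of the less downhill half. Three classes, computed alike and ordered by their median reaction energies, each with that median and, behind it, the median of how far the bonds have come at its saddle points: this step's class, 145 steps: -66.6 kcal/mol, 22%; a transfer of two hydrogens from an amine borane to an imine, 36 steps: -19.1 kcal/mol, 38%; a [1,7]-sigmatropic hydrogen shift, 67 steps: -3.7 kcal/mol, 49%. A next step of this step's class has 2 points to allow for around the class's median: eight of ten or more of its steps keep within that.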